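Start with what you can read off the drawing: `CS(=O)(=O)[N:2]=[N+:6]=[N-:8].COC[CH:7]=[C:5](C)C>>COC[C@@H:7]1[N:8]=[N:6][N:2](S(C)(=O)=O)[C:5]1(C)C`. N2 carries a sulfonyl group and N8 carries nothing, with N6 between them in the azide chain. C5 bears two methyl groups, and C7 bears a hydrogen and a methoxymethyl group. What has to happen? N2-C5 forms and N8-C7 forms, so a ring of five atoms closes. N2-N6 drops to a single bond, and C5-C7 drops to a single bond. As drawn, from left to right, this step is a 1,3-dipolar cycloaddition of an azide to an alkene.

The forecaster reasoned that the sulfonyl group would make the azide electron poor. The two methyl groups and the methoxymethyl group should make the alkene a decent electron donor. From that pairing one would expect a barrier lower than for a plain alkyl azide with a simple alkene. The forecaster reasoned that the step should release energy because two pi bonds become two sigma bonds. The forecaster judged that the remaining nitrogen-nitrogen double bond and the quaternary carbon in the ring would hold that release in check.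

How high is the climb? Barriers are counted from the separated molecules; unless something else is named they are given in electronic energy, in the gas phase, at ωB97M-V/def2-TZVP//B3LYP-D3(BJ)/def2-SVP. The calculation gives a 17.0 kcal/mol barrier in electronic energy above the separated molecules at ωB97M-V/def2-TZVP//B3LYP-D3(BJ)/def2-SVP in the gas phase. The blind forecast of 18.0 kcal/mol for the barrier in electronic energy above the separated molecules at ωB97M-V/def2-TZVP//B3LYP-D3(BJ)/def2-SVP in the gas phase lies 1.0 kcal/mol over the calculated value and counts as a hit.

What happens when you change the kind of energy? The first correction brings an 18.1 kcal/mol barrier in electronic energy with zero-point energy above the separated molecules at ωB97M-V/def2-TZVP//B3LYP-D3(BJ)/def2-SVP in the gas phase. And what is an enthalpy of activation? It is the heat content of the saddle point minus that of the separated molecules, with zero-point and thermal motion included. Here you get a 17.6 kcal/mol barrier in enthalpy above the separated molecules at ωB97M-V/def2-TZVP//B3LYP-D3(BJ)/def2-SVP in the gas phase. Now free energy enters, and you read a 31.6 kcal/mol barrier in free energy (harmonic, 1 atm) above the separated molecules at ωB97M-V/def2-TZVP//B3LYP-D3(BJ)/def2-SVP in the gas phase. Change the standard state and you find a 29.7 kcal/mol barrier in free energy (harmonic, 1 M) above the separated molecules at ωB97M-V/def2-TZVP//B3LYP-D3(BJ)/def2-SVP in the gas phase. Turn to the low modes and the figure is a 32.2 kcal/mol barrier in free energy (low modes after Grimme, 1 atm) above the separated molecules at ωB97M-V/def2-TZVP//B3LYP-D3(BJ)/def2-SVP in the gas phase. Switch the standard state again and you have a 30.4 kcal/mol barrier in free energy (low modes after Grimme, 1 M) above the separated molecules at ωB97M-V/def2-TZVP//B3LYP-D3(BJ)/def2-SVP in the gas phase.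

Now keep the geometries and vary the level. The barrier in electronic energy above the separated molecules in the gas phase, always with the saddle point and the minima on both sides as optimised at B3LYP-D3(BJ)/def2-SVP, comes to 9.3 kcal/mol at B3LYP-D3(BJ)/def2-SVP, 9.0 kcal/mol at B3LYP-D3(BJ)/6-31G(d), 14.5 kcal/mol at B3LYP-D3(BJ)/def2-TZVP, 10.2 kcal/mol at PBE0-D3(BJ)/def2-SVP and 17.0 kcal/mol at ωB97M-V/def2-TZVP. Take each against the geometry's own level. Going from B3LYP-D3(BJ)/def2-SVP to B3LYP-D3(BJ)/6-31G(d)//B3LYP-D3(BJ)/def2-SVP, in electronic energy in the gas phase, moves the barrier, counted from the separated molecules, by 0.3 kcal/mol, which counts as about the same. Next, going from B3LYP-D3(BJ)/def2-SVP to B3LYP-D3(BJ)/def2-TZVP//B3LYP-D3(BJ)/def2-SVP, in electronic energy in the gas phase, raises the barrier, counted from the separated molecules, by 5.2 kcal/mol. Then, going from B3LYP-D3(BJ)/def2-SVP to PBE0-D3(BJ)/def2-SVP//B3LYP-D3(BJ)/def2-SVP, in electronic energy in the gas phase, moves the barrier, counted from the separated molecules, by 0.9 kcal/mol, which counts as about the same.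

What does a continuum around the molecules change? Going from the gas phase to a conductor-like polarizable continuum model of acetonitrile at B3LYP-D3(BJ)/def2-SVP, in electronic energy, raises the barrier, counted from the separated molecules, by 1.6 kcal/mol, while going from the gas phase to the SMD (solvation model based on density) continuum model of acetonitrile at B3LYP-D3(BJ)/def2-SVP, in electronic energy, moves the barrier, counted from the separated molecules, by 0.3 kcal/mol, which counts as about the same. Two other continuum models complete this part: going from the gas phase to a conductor-like polarizable continuum model of toluene at B3LYP-D3(BJ)/def2-SVP, in electronic energy, moves the barrier, counted from the separated molecules, by 0.9 kcal/mol, which counts as about the same, and going from the gas phase to the SMD (solvation model based on density) continuum model of toluene at B3LYP-D3(BJ)/def2-SVP, in electronic energy, moves the barrier, counted from the separated molecules, by 0.1 kcal/mol, which counts as about the same.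

Where does the step lead? The step has a reaction energy in electronic energy between the separate, relaxed molecules of the two sides at ωB97M-V/def2-TZVP//B3LYP-D3(BJ)/def2-SVP in the gas phase that comes to -34.1 kcal/mol. The blind forecast of -31.0 kcal/mol for the reaction energy in electronic energy between the separate, relaxed molecules of the two sides at ωB97M-V/def2-TZVP//B3LYP-D3(BJ)/def2-SVP in the gas phase lies 3.1 kcal/mol over the calculated value. The path has a reaction energy in electronic energy between the minima at the two ends of the path at ωB97M-V/def2-TZVP//B3LYP-D3(BJ)/def2-SVP in the gas phase that comes to -26.3 kcal/mol. Finally comes a reaction energy in electronic energy between the minima at the two ends of the path at B3LYP-D3(BJ)/def2-SVP in the gas phase that comes to -21.4 kcal/mol.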